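On seeing the structures, the forecaster thought that nothing in these reactants was activated for the change at hand. The step as drawn runs `C[C:5](C)=[CH2:8].C[CH2:2][O:7][CH:1]=O>>C[C:5](C)([O:7][CH:2](C)[CH:1]=O)[CH3:8]`. Which atoms belong to which molecule? Partner A is `C[CH2:2][O:7][CH:1]=O`, which bears C1, C2, H2 and O7, and partner B is `[CH2:8]=[C:5](C)C`, which bears C5 and C8.

What does the drawing fix before any calculation? C2-C1, C5-O7 and C8-H2 form, while C2-H2 and C1-O7 break, and C5-C8 drops to a single bond. H2 moves from C2 to C8. O7 moves from C1 to C5 and keeps its bond to C2. C1 keeps its carbonyl oxygen, so the product is an aldehyde with an ether oxygen on the neighbouring carbon. The reacting atoms C1, C2, H2, C8, C5 and O7 form a ring of six atoms.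

What could be said from that alone? For H2 in transit the forecaster expected a roughly symmetric arrangement between C2 and C8. The hydrogen should stay slightly closer to C2 because bond formation at C8 should lag the other changes. The forecaster pictured the other bonds at a midway stage as well, and it concluded that the transition state should sit centrally between reactants and product. The forecaster mistook the ethyl carbon-hydrogen bond for an ordinary unactivated one, when in fact C2-H2 is α to the ester oxygen O7. It argued that the ester carbon-oxygen bond was a strong one. The forecaster expected a barrier above that of any ordinary pericyclic process because so many bonds had to change in one cyclic array with poor orbital alignment.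

Each of those claims needs testing, and the test begins with a plain question: is there one saddle point connecting these ends? The optimised structure has a single imaginary frequency of 343i cm-1, and the path runs in one stage. Which motion carries that mode? Of the stretching of the several forming and breaking bonds in the imaginary mode, C2-H2 makes up 66%. Of the stretching of the several forming and breaking bonds in the imaginary mode, C5-O7 makes up 20%.

So the hydrogen deserves the closest look. Where is H2 in the calculation? The breaking bond starts as C2-H2 at 1.10 Å at the reactant end of the path. The transition-state structure has C2-H2 at 2.12 Å at the transition state; the forecast of 1.35 Å for C2-H2 came out 0.77 Å too short. The receiving side of the transfer has C8-H2 at 1.10 Å at the product end of the path, next to C8-H2 at 1.13 Å at the transition state. The forecast of 1.45 Å for C8-H2 came out 0.32 Å too long.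

What of the three remaining bonds? The same structure shows C2-C1 at 2.10 Å, C5-O7 at 1.93 Å and C1-O7 at 1.42 Å.

Distances are one gauge, and a second one is needed. Charges are IAO charges and bond orders are Wiberg bond orders in the IAO basis, at B3LYP-D3(BJ)/def2-SVP. The hydrogen transfer shows a C2-H2 bond order of 0.08 at the transition state beside a C8-H2 bond order of 0.86. Along the path C2-H2 and C8-H2 change together. Among the bonds of the heavy atoms the structure shows a C2-C1 bond order of 0.25 at the transition state and a C5-O7 bond order of 0.37. The bond order of C1-O7 at the transition state, 0.84, is larger than that of C2-H2, 0.08. The alkene link stands with a C5-C8 bond order of 1.10 at the transition state.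

Does charge pass between the two molecules on the way? Partner B has given up 0.13 e of charge at the transition state, and partner A has taken up 0.13 e of charge at the transition state. Which orbitals face each other? One pairing puts the HOMO of partner B at -6.7 eV at B3LYP-D3(BJ)/def2-SVP against the LUMO of partner A at 0.0 eV at B3LYP-D3(BJ)/def2-SVP. The opposite pairing puts the HOMO of partner A at -7.7 eV at B3LYP-D3(BJ)/def2-SVP against the LUMO of partner B at 0.5 eV at B3LYP-D3(BJ)/def2-SVP. The gap from the HOMO of partner A to the LUMO of partner B at B3LYP-D3(BJ)/def2-SVP, 8.2 eV, is larger than the gap from the HOMO of partner B to the LUMO of partner A at B3LYP-D3(BJ)/def2-SVP, 6.7 eV. At the atom receiving the oxygen, the calculation has 0.06 e on C5 at the reactant end of the path, then 0.17 e on C5 at the transition state. The migrating oxygen carries -0.32 e on O7 at the reactant end of the path, then -0.26 e on O7 at the transition state.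

How far has each bond come, measured against its whole change? C2-H2 stands at 91% of its change in bond order, and C8-H2 stands at 90% of its change in bond order. C5-O7 stands at 41% of its change in bond order, C2-C1 stands at 26% of its change in bond order, and C1-O7 stands at 25% of its change in bond order. The several forming and breaking bonds have made 55% of their change in bond order on average, with a synchronicity of 0.67 at the transition state. Where does this put the saddle point between the two ends? The blind forecast that the transition state would be central holds: the transition state is central.

One question is still open: how high is the climb? Energies are given in electronic energy at ωB97M-V/def2-TZVP//B3LYP-D3(BJ)/def2-SVP in the gas phase, unless something else is named, and a barrier is counted from the separated molecules. For this step the calculation arrives at a barrier in electronic energy above the separated molecules at ωB97M-V/def2-TZVP//B3LYP-D3(BJ)/def2-SVP in the gas phase that comes to 83.4 kcal/mol. The blind forecast of 75.0 kcal/mol for the barrier in electronic energy above the separated molecules at ωB97M-V/def2-TZVP//B3LYP-D3(BJ)/def2-SVP in the gas phase came out 8.4 kcal/mol too low.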